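We put the step on the board, `COC(OC)[C@:6]1(C)[CH:4]=[CH:8][CH2:9][S:3]1(=O)=O>>COC(OC)/[C:6](C)=[CH:4]\[CH:8]=[CH2:9].O=[S:3]=O`, and begin with the groups on the reacting atoms. C6 carries a methyl group and a dimethoxymethyl group, and it is bonded to S3 and C4. C9 is a plain methylene, bonded to S3 and C8. S3 carries two oxygens. The ring as drawn has five atoms: S3, C6, C4, C8 and C9. Reading across the arrow, C6-S3 breaks and C9-S3 breaks, C6-C4 rises to a double bond, C8-C9 rises to a double bond, and C4-C8 drops to a single bond. The step drawn here, read from left to right, is a cheletropic loss of sulfur dioxide from a 3-sulfolene to a diene.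

How high is the saddle point of this step, and how far does that number differ from level to level? And what separates the ring from the diene and sulfur dioxide? The saddle point and the minima on both sides are optimised at B3LYP-D3(BJ)/def2-SVP, and every other level we name is a single point on those structures. The level is B3LYP-D3(BJ)/def2-SVP in the gas phase and the energies are given in electronic energy, unless something else is named; a barrier is counted from the reactant at its lowest located minimum.

For the geometry's own level, the calculation gives a barrier in electronic energy above the reactant at its lowest located minimum at B3LYP-D3(BJ)/def2-SVP in the gas phase that comes to 22.7 kcal/mol. Across the whole arrow we write down a 12.0 kcal/mol reaction energy in electronic energy between the separate, relaxed molecules of the two sides at B3LYP-D3(BJ)/def2-SVP in the gas phase.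

Next on the board comes PBE0-D3(BJ)/def2-TZVP. The saddle point now stands at a barrier in electronic energy above the reactant at its lowest located minimum at PBE0-D3(BJ)/def2-TZVP//B3LYP-D3(BJ)/def2-SVP in the gas phase that comes to 35.6 kcal/mol. For the two sides we note a 23.7 kcal/mol reaction energy in electronic energy between the separate, relaxed molecules of the two sides at PBE0-D3(BJ)/def2-TZVP//B3LYP-D3(BJ)/def2-SVP in the gas phase. In electronic energy in the gas phase, the change from B3LYP-D3(BJ)/def2-SVP to PBE0-D3(BJ)/def2-TZVP//B3LYP-D3(BJ)/def2-SVP raises the barrier, counted from the reactant at its lowest located minimum, by 13.0 kcal/mol.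

We write ωB97M-V/def2-TZVP underneath. Its entry for the saddle point is a barrier in electronic energy above the reactant at its lowest located minimum at ωB97M-V/def2-TZVP//B3LYP-D3(BJ)/def2-SVP in the gas phase that comes to 37.9 kcal/mol. Beside it goes an 18.7 kcal/mol reaction energy in electronic energy between the separate, relaxed molecules of the two sides at ωB97M-V/def2-TZVP//B3LYP-D3(BJ)/def2-SVP in the gas phase. In electronic energy in the gas phase, the change from B3LYP-D3(BJ)/def2-SVP to ωB97M-V/def2-TZVP//B3LYP-D3(BJ)/def2-SVP raises the barrier, counted from the reactant at its lowest located minimum, by 15.2 kcal/mol.

Two levels remain, and they carry one functional name with two basis sets. We start with the first of them. The computed entry is a barrier in electronic energy above the reactant at its lowest located minimum at ωB97X-D/def2-TZVP//B3LYP-D3(BJ)/def2-SVP in the gas phase that comes to 37.1 kcal/mol. The products come with a 16.2 kcal/mol reaction energy in electronic energy between the separate, relaxed molecules of the two sides at ωB97X-D/def2-TZVP//B3LYP-D3(BJ)/def2-SVP in the gas phase. In electronic energy in the gas phase, the change from B3LYP-D3(BJ)/def2-SVP to ωB97X-D/def2-TZVP//B3LYP-D3(BJ)/def2-SVP raises the barrier, counted from the reactant at its lowest located minimum, by 14.4 kcal/mol.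

Now the other basis set, on the very same structures. The saddle point carries a barrier in electronic energy above the reactant at its lowest located minimum at ωB97X-D/6-311+G(d,p)//B3LYP-D3(BJ)/def2-SVP in the gas phase that comes to 32.5 kcal/mol. The last line for the two sides reads as a 13.5 kcal/mol reaction energy in electronic energy between the separate, relaxed molecules of the two sides at ωB97X-D/6-311+G(d,p)//B3LYP-D3(BJ)/def2-SVP in the gas phase. In electronic energy in the gas phase, the change from B3LYP-D3(BJ)/def2-SVP to ωB97X-D/6-311+G(d,p)//B3LYP-D3(BJ)/def2-SVP raises the barrier, counted from the reactant at its lowest located minimum, by 9.8 kcal/mol.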